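Straight off the drawing of `O=C(C[S:8][O:6][CH2:2][C:7]#[CH:5])C(F)(F)F>>O=C(C[S@:8]([CH:5]=[C:7]=[CH2:2])=[O:6])C(F)(F)F`, the sulfur S8 carries an unlabelled methylene group, and that methylene leads on to a ketone carbonyl capped by a trifluoromethyl group. O6 links S8 to the methylene carbon C2, and C2 carries the alkyne, with C7 as its inner carbon and C5 as its terminal carbon, which bears one hydrogen.

The step drawn here, read from left to right, is a [2,3]-sigmatropic rearrangement of a propargylic sulfenate to an allenyl sulfoxide.

In the reactant, sulfur has two neighbours, one carbon and one oxygen, and the sulfur-oxygen link is drawn as a single bond. No atom carries a formal charge on either side as drawn. The trifluoromethyl ketone and the unlabelled methylene stand outside the bonds that change. Both sides hold the same atoms, and the hydrogens stay where they are: two on C2, one on C5, none on C7.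

One bond forms and one breaks. C5-S8 forms, joining the terminal alkyne carbon to sulfur. C2-O6 breaks, which parts the propargylic carbon from its oxygen. C7-C2 rises to a double bond, O6-S8 rises to a double bond, and C5-C7 goes from the triple bond of the alkyne to a double bond. At the saddle point the reacting atoms C5, C7, C2, O6 and S8 form a ring of five atoms.

What is new in `[CH2:2]=[C:7]=[CH:5][S@:8](=[O:6])CC(=O)C(F)(F)F`: an allene made of C5, C7 and C2, attached to sulfur through C5, a terminal oxygen on S8, and a configuration drawn at S8, which now has three neighbours.

The geometries come from B3LYP-D3(BJ)/def2-SVP; the barriers, electronic energies in the gas phase, count from the reactant at its lowest located minimum. From B3LYP-D3(BJ)/def2-SVP to ωB97M-V/def2-TZVP this step's barrier goes from 21.9 kcal/mol to 24.3 kcal/mol: by +2.4 kcal/mol. In its class, 65 steps computed alike, the same change comes to +1.4 kcal/mol in the median and to between 0.0 kcal/mol and +2.8 kcal/mol in eight of ten: this step lies inside that span. For a next step of this class computed alike: add the class's median to the barrier at B3LYP-D3(BJ)/def2-SVP and allow for 1.4 kcal/mol: in eight of ten or more of these steps the sum lay that near the barrier at ωB97M-V/def2-TZVP. This step's own sum, 23.3 kcal/mol, misses its barrier at ωB97M-V/def2-TZVP by 1.0 kcal/mol: within the allowance; with nothing added the two barriers lie 2.4 kcal/mol apart; this step is one of the 65 steps counted.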